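Begin with me at the reactant end of the path, before any bond has started to change. What do you have in front of you? One molecule, `C[C@H:9]1[CH:2]=[C:7](C(F)F)[CH2:1][N:8]=[N:5]1`, and the whole step as drawn is `C[C@H:9]1[CH:2]=[C:7](C(F)F)[CH2:1][N:8]=[N:5]1>>C/[CH:9]=[CH:2]\[C:7](C(F)F)=[CH2:1].[N:8]#[N:5]`. As drawn, from left to right, this step is a retro-Diels-Alder loss of dinitrogen from a 3,6-dihydropyridazine to a diene.

Now walk round the ring of the reactant with me. It has six members: C9, C2, C7, C1, N8 and N5, and then back to C9. Two of them are nitrogens, joined to each other by the double bond N8-N5. The other double bond of the ring is C2-C7. C9 and C1 are the two saturated ring carbons, and each is bonded to one nitrogen: C9 to N5, C1 to N8.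

Which bonds change? C9-N5 breaks, and C1-N8 breaks. Those two cuts free the pair of nitrogens from the carbons, and N8-N5 rises to a triple bond, which gives dinitrogen, the second product. The four carbons stay joined in the sequence C9, C2, C7, C1, and they make up the diene. There C9-C2 rises to a double bond, C7-C1 rises to a double bond, and C2-C7 drops to a single bond. Notice that no two atoms that were apart in the reactant become bonded here: two bonds break, and the other changes are changes of order on bonds already present.

What does the step carry at these atoms? Start at C9: it bears a methyl group and one hydrogen, and the drawing marks it as a stereocentre. C2, next to it, bears one hydrogen. C7 carries the difluoromethyl group and no hydrogen, and it is bonded directly to C1. C1 is a methylene, with two hydrogens. N5 and N8 bear nothing beyond their ring bonds. Now follow these groups into the product. In the diene, C1 is the methylene end, C9 is the other end and keeps its methyl group, and the difluoromethyl group stands on C7, an inner carbon of the diene. As drawn, the methyl group and C7 stand cis across C9-C2, and the stereocentre at C9 is gone. How far have the two breaking bonds come at the saddle point, and where does that stand among steps of the same class?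

How far a bond has come means the share that it has made of its change in Wiberg bond order between the path's two ends; energies are electronic, at B3LYP-D3(BJ)/def2-SVP, in the gas phase, counted from the minimum at the reactant end of the path. The barrier comes to 12.7 kcal/mol, the reaction energy to -30.7 kcal/mol. The saddle point has C9-N5 at 1.87 Å (bond order 0.54) and C1-N8 at 1.85 Å (bond order 0.57). 42%: so far, on the mean, the two breaking bonds have come at the saddle point; over 274 steps of the class, computed alike, the median is 38%, and the middle eight tenths run from 35% to 41%: this step lies at the upper edge of that span, within a point of its end. Cut in two at their median reaction energy, -31.5 kcal/mol, these steps stand so: the more downhill half has its saddle points at a median of 38%, the other half at 39%: within a point of each other: in this class the two halves do not part; this step is of the less downhill half. Beside two other classes computed alike, from the most downhill on, each with its median reaction energy and the median of how far the bonds have come at its saddle points: this step's own class, 274 steps: -31.5 kcal/mol, 38%; 66 steps of the kind a transfer of two hydrogens from formic acid to a carbonyl group, drawn as one step: -17.7 kcal/mol, 42%; 67 steps of the kind a [1,7]-sigmatropic hydrogen shift: -3.7 kcal/mol, 49%. In this step's class the bonds have come within 3 points of the class's median in eight of ten or more of the steps: so much to allow for on a next step of the class.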